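Read as drawn, the step `[H]/N=[C:4]([C:7](N)=O)/[C:8](C)=[N:5]/C>>C[N:5]([C:7](N)=O)[C:8](C)=[C:4]=N` places a primary amide group on C4 and a methyl group on each of C8 and N5. Steps of two public data sets, computed anew, with the same pattern of forming, breaking and order-changing bonds between the same elements make up its class.

The reactant is a diimine on two adjacent carbons: C4 and C8 are joined by a single bond, and each of them holds a carbon-nitrogen double bond. On C4 that double bond runs to an unlabelled imine nitrogen bearing one hydrogen; on C8 it runs to N5. C4 therefore has three neighbours: this imine nitrogen, C8 and the amide carbon C7. C7 carries a carbonyl oxygen and an amino group, and both remain on it in the product as drawn. N5 is bonded to C8 and to its methyl group. The reacting atoms lie in one unbranched chain as drawn, running C7, C4, C8, N5, and the new bond joins the two ends of this chain. Neither drawn molecule contains a ring.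

The C7-N5 bond forms and the C7-C4 bond breaks. Two other bonds change in order: C4-C8 rises to a double bond, and C8-N5 drops to a single bond. At the saddle point the reacting atoms form a ring of four atoms: C4, C8, N5 and C7. The product is a urea bearing a ketenimine unit: N5 now bears C7, C8 and its methyl group, and C4 now has two double bonds, one to C8 and one to the imine nitrogen.

Both barriers are electronic energies in the gas phase, counted from the minimum at the reactant end of the path, on geometries from B3LYP-D3(BJ)/def2-SVP. From M06-2X/def2-TZVP to ωB97M-V/def2-TZVP this step's barrier goes from 62.7 kcal/mol to 62.4 kcal/mol: by -0.3 kcal/mol. Eight of ten of the 282 steps of its class computed alike show a move between -0.8 kcal/mol and +1.0 kcal/mol, with a median of -0.1 kcal/mol: this step lies inside that span. The class's median move, -0.1 kcal/mol, is small: what counts on a next step of this class computed alike is the allowance: the barrier at M06-2X/def2-TZVP with the median added came within 1.1 kcal/mol of the barrier at ωB97M-V/def2-TZVP in eight of ten or more of these steps. This step's own sum, 62.6 kcal/mol, misses its barrier at ωB97M-V/def2-TZVP by 0.2 kcal/mol: within the allowance; taken as it is, the barrier at M06-2X/def2-TZVP misses that at ωB97M-V/def2-TZVP by 0.3 kcal/mol; this step is one of the 282 steps counted.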